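Student: In the step `O=C[C:8](=O)[CH2:2][CH3:4]>>[CH2:4]=[CH2:2].O=C[CH:8]=O`, what happens to the bonds on the way over the top, and how high is that top?

Tutor: The forecaster thought of a four-center fragmentation on seeing these structures. Let us read the drawing with that in mind. C8 is the carbonyl carbon that carries both the aldehyde group and the ethyl chain, and H4 sits on the terminal carbon C4. C2-C8 breaks, C4-H4 breaks, C8-H4 forms, and C2-C4 rises to a double bond. The reacting atoms C8, C2, C4 and H4 make a ring of four atoms at the transition state.

The forecaster reasoned that the migrating hydrogen would suffer poor overlap in that ring. It concluded that the barrier should belong with thermal bond homolysis. It judged that the aldehyde group should ease the climb only slightly. For the geometry, the forecaster reasoned that carbon-carbon cleavage would be the costliest part of the step, so C2-C8 should already be strongly stretched at the top. It expected C4-H4 to be elongated as well. The forecaster argued that bond breaking would run ahead of bond making in so endothermic a step, which should place the transition state in the centre.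

Now the calculation. Energies are given in electronic energy at ωB97M-V/def2-TZVP//B3LYP-D3(BJ)/def2-SVP in the gas phase, unless something else is named, and a barrier is counted from the minimum at the reactant end of the path. The barrier in electronic energy above the minimum at the reactant end of the path in the gas phase, always with the saddle point and the minima on both sides as optimised at B3LYP-D3(BJ)/def2-SVP, comes to 77.2 kcal/mol at B3LYP-D3(BJ)/def2-SVP, 77.7 kcal/mol at M06-2X/def2-TZVP and 78.9 kcal/mol at ωB97M-V/def2-TZVP. The blind forecast of 77.0 kcal/mol for the barrier in electronic energy above the minimum at the reactant end of the path at ωB97M-V/def2-TZVP//B3LYP-D3(BJ)/def2-SVP in the gas phase was 1.9 kcal/mol too low, which counts as a hit. For the whole step, the calculation gives a reaction energy of 32.7 kcal/mol in electronic energy between the minima at the two ends of the path at ωB97M-V/def2-TZVP//B3LYP-D3(BJ)/def2-SVP in the gas phase.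

What moves at the saddle point? The optimised structure has a single imaginary frequency of 1100i cm-1. Of the stretching of the three forming and breaking bonds in the imaginary mode, C4-H4 makes up 69%. In the same mode, of the stretching of the three forming and breaking bonds in the imaginary mode, C8-H4 makes up 26%. The remaining part is this: of the stretching of the three forming and breaking bonds in the imaginary mode, C2-C8 makes up 5%.

Take the bond that H4 is giving up. The path opens with a C4-H4 distance of 1.10 Å at the reactant end of the path and reaches a C4-H4 distance of 1.57 Å at the transition state. The forecast of 1.40 Å for C4-H4 was 0.17 Å too short.

Now the carbon-carbon bond of the chain. Here the path opens with a C2-C8 distance of 1.51 Å at the reactant end of the path and reaches a C2-C8 distance of 1.85 Å at the transition state. The forecast of 2.12 Å for C2-C8 was 0.27 Å too long.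

H4 also has a new partner, with a C8-H4 distance of 1.26 Å and a C8-H4 distance of 1.12 Å at the product end of the path. Seen from the hydrogen, C4-H4 at the transition state, 1.57 Å, is longer than C8-H4, 1.26 Å.

Lengths are one measure, and bond orders are another. By bond order is meant the Wiberg bond order in the IAO basis, by charge the IAO charge, at B3LYP-D3(BJ)/def2-SVP. The saddle point carries a bond order of 0.28 for C4-H4 at the transition state and a bond order of 0.56 for C8-H4. Beside them stand a bond order of 0.54 for C2-C8 and a bond order of 1.24 for C2-C4.

How far has each bond come? Along the path the bonds change in one stage. C4-H4 stands at 71% of its change in bond order at the transition state, and C8-H4 stands at 63% of its change in bond order. For the carbon-carbon bond, C2-C8 stands at 45% of its change in bond order. Put side by side, at the transition state, C2-C8 is less advanced than C4-H4. The three forming and breaking bonds have made 60% of their change in bond order on average at the transition state. The blind forecast that the transition state would be central holds: this is a central transition state.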